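`N#Cc1cccc([C:9]#[N+:8][O-:1])c1.C[C:5]#[CH:2]`

The group that differs sits on C5, one of the two alkyne carbons in `N#Cc1cccc([C:9]#[N+:8][O-:1])c1.C[C:5]#[CH:2]>>C[c:5]1[c:9](-c2cccc(C#N)c2)[n:8][o:1][cH:2]1`. In the methyl member C5 carries a methyl group, as in `[CH:2]#[C:5]C`. In the methoxy member it carries a methoxy group, as in `[CH:2]#[C:5]OC`. The other alkyne carbon, C2, carries a hydrogen in both. The partner is the same nitrile oxide each time, `N#Cc1cccc([C:9]#[N+:8][O-:1])c1`, with C9 bonded to N8 and N8 bonded to O1.

Which bonds does the group stand beside? Two bonds form, C9-C5 and O1-C2, so the group stands directly on a reacting atom. The product ring holds five atoms: O1, N8, C9, C5 and C2.

What should the change of group do? The forecaster reasoned that C9 is the electrophilic end of the dipole and O1 the nucleophilic end. It reasoned that a methoxy group would push electron density onto C2 and leave positive character on C5. The forecaster expected a mismatch on this path because O1 would approach an electron-rich C2 and C9 an electron-poor C5. It thought the methoxy group would raise the occupied orbital of the alkyne and that the mismatch would largely cancel this gain. The forecaster judged that the methyl group would polarize propyne only faintly and suffer little penalty. The forecaster concluded that the methyl member would have the lower barrier, and it guessed the size of the gap.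

Now the barriers. Energies are given in electronic energy at ωB97M-V/def2-TZVP//B3LYP-D3(BJ)/def2-SVP in the gas phase, unless something else is named, and a barrier is counted from the separated molecules. The blind forecast that the methyl member would have the lower barrier does not hold: the barrier in electronic energy above the separated molecules at ωB97M-V/def2-TZVP//B3LYP-D3(BJ)/def2-SVP in the gas phase for the methoxy member, 15.1 kcal/mol, is lower than that for the methyl member, 16.7 kcal/mol. The blind forecast of 1.5 kcal/mol for the gap by which the methyl member would lie below the other, both barriers taken in electronic energy above the separated molecules at ωB97M-V/def2-TZVP//B3LYP-D3(BJ)/def2-SVP in the gas phase, came out 3.1 kcal/mol too large. In the calculation, the barrier in electronic energy above the separated molecules at ωB97M-V/def2-TZVP//B3LYP-D3(BJ)/def2-SVP in the gas phase of the methoxy member lies 1.6 kcal/mol below that of the methyl member.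

What do the two transition states look like? By bond order is meant the Wiberg bond order in the IAO basis, by charge the IAO charge, at B3LYP-D3(BJ)/def2-SVP. The transition state is early in both members. The bond to ask about at the carbon carrying the group is C9-C5. The two members are about the same in the C9-C5 distance, the charge on C9 and the charge on O1, all at the transition state. Then comes O1-C2, at the other end of the alkyne. O1-C2 at the transition state of the methoxy member, 2.33 Å, is longer than that bond at the transition state of the methyl member, 2.27 Å. The methyl member shows 2.25 Å for C9-C5 and 2.27 Å for O1-C2 at the transition state of the methyl member, and C9-C5 and O1-C2 are about equally far along at the transition state of the methyl member.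

Where does the step end? The reaction energy in electronic energy between the separate, relaxed molecules of the two sides at ωB97M-V/def2-TZVP//B3LYP-D3(BJ)/def2-SVP in the gas phase for the methoxy member, -89.3 kcal/mol, is lower than that for the methyl member, -83.0 kcal/mol.

Now the charges on the two alkyne carbons, beginning with the carbon that carries the group. The charge on C5 at the transition state of the methyl member, -0.05 e, is more negative than that at the transition state of the methoxy member, 0.11 e. At the other carbon, the charge on C2 at the transition state of the methoxy member, -0.28 e, is more negative than that at the transition state of the methyl member, -0.18 e.

Does the barrier go along with the charge on C2 at the transition state?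

In this pair the lower barrier in electronic energy above the separated molecules at ωB97M-V/def2-TZVP//B3LYP-D3(BJ)/def2-SVP in the gas phase goes with the more negative charge on C2 at the transition state.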